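`C[Si](C)(C)C[C:6]1=[CH:3][CH2:5][O:4][S@:7](=O)[CH2:1]1`

Bonds to track, by label, on the reaction as drawn, C1-S7, C5-O4, C1-C6, C3-C5, O4-S7 and C6-C3: `C[Si](C)(C)C[C:6]1=[CH:3][CH2:5][O:4][S@:7](=O)[CH2:1]1>>C[Si](C)(C)C[C:6]([CH:3]=[CH2:5])=[CH2:1].O=[S:7]=[O:4]`. As drawn, from left to right, this step is a retro-hetero-Diels-Alder loss of sulfur dioxide from a sultine to a diene.

Note to self, the reactant comes first. It is a six-membered ring, read round as C1, C6, C3, C5, O4, S7 and back to C1. S7 is bonded to C1, to O4 and to an oxygen outside the ring, by a double bond, and it is a stereocentre as drawn. That outer oxygen carries no label and stays on S7 through the step. O4 is the ring oxygen, with single bonds to C5 and S7. C1 and C5 are both methylene carbons with two hydrogens each, C1 between S7 and C6, C5 between C3 and O4. C3 bears one hydrogen and C6 bears none, and the ring's one carbon-carbon double bond lies between them. C6 also carries the substituent, a trimethylsilylmethyl group: a methylene linked to a silicon with three methyl groups. That group lies outside the reacting atoms and comes through unchanged as drawn.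

Now the changes. C1-S7 breaks and C5-O4 breaks. C6-C3 drops to a single bond, while C1-C6, C3-C5 and O4-S7 each rise to a double bond. The ring is gone and two molecules stand in its place: sulfur dioxide, with S7 double-bonded to O4 and to the unlabelled oxygen, and the diene, with C1 and C5 as its methylene ends and the silylmethyl group still on C6.

On geometries from B3LYP-D3(BJ)/def2-SVP throughout: electronic energies in the gas phase, with barriers from the reactant at its lowest located minimum. 25.0 kcal/mol at M06-2X/def2-TZVP, 23.9 kcal/mol at ωB97M-V/def2-TZVP: this step's barrier moves by -1.1 kcal/mol between the two. That move has a median of -0.1 kcal/mol in its class (78 steps computed alike) and runs from -0.9 kcal/mol to +0.5 kcal/mol in eight of ten: this step lies under the lower end of that span. A small median move, -0.1 kcal/mol: on a next step of this class computed alike allow for 0.8 kcal/mol around the barrier at M06-2X/def2-TZVP with the median added: so near the sum came to the barrier at ωB97M-V/def2-TZVP in eight of ten or more of these steps. For this step the sum did not come within the allowance: 24.9 kcal/mol, 1.0 kcal/mol from its barrier at ωB97M-V/def2-TZVP.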